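What the drawing offers at once is the set of groups on the atoms that take part in `COC(=O)[N-:7]/[N+:6](C)=[N:2]/C.C[C:9]#[C:4]CC#N>>COC(=O)[N:7]1[N:6](C)[N:2](C)[C:9](C)=[C:4]1CC#N`. As drawn, from left to right, this step is a 1,3-dipolar cycloaddition of an azimine to an alkyne. The left side holds two molecules. The azimine `COC(=O)[N-:7]/[N+:6](C)=[N:2]/C` is an open chain of three nitrogens, N7, N6 and N2. At one end of the chain, N7 carries the formal negative charge and a methoxycarbonyl group, whose carbonyl carbon is its neighbour outside the chain. The central atom, N6, carries the formal positive charge and a methyl group. At the other end, N2 is joined to N6 by a double bond and carries a methyl group of its own. The alkyne `C[C:9]#[C:4]CC#N` is internal and unsymmetrical: C9 bears a methyl group, and C4 bears a methylene group that is capped by a cyano group. The right side holds one molecule, `COC(=O)[N:7]1[N:6](C)[N:2](C)[C:9](C)=[C:4]1CC#N`, a five-membered ring of three nitrogens and two carbons, with no formal charge on any atom. Two bonds are new: N2-C9 links the methyl-bearing end of the nitrogen chain to the methyl-bearing alkyne carbon, and N7-C4 links the nitrogen with the methoxycarbonyl group to the alkyne carbon with the methylene group. N2-N6 drops to a single bond. C9-C4, a triple bond on the left, is a double bond in the ring.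

By reaction energy is meant the difference between the separate, relaxed molecules of the two sides; all energies are electronic energies in the gas phase; both levels are run on one set of geometries, from B3LYP-D3(BJ)/def2-SVP. From M06-2X/def2-TZVP to ωB97M-V/def2-TZVP this step's reaction energy goes from -62.5 kcal/mol to -66.2 kcal/mol, a shift of -3.7 kcal/mol. In this class, with 413 steps counted, the median shift is -2.8 kcal/mol and eight of ten fall between -3.7 kcal/mol and -1.8 kcal/mol; among those counted, this step lies at the lower end of that span. For a further step of this class, take 2.8 kcal/mol off its reaction energy at M06-2X/def2-TZVP to estimate the one at ωB97M-V/def2-TZVP, give or take 1.0 kcal/mol, that span's farthest reach from its median; what the margin covers is the shift's spread among the counted steps, not the error of either level. Applied to this step, the rule turns -62.5 kcal/mol into -65.3 kcal/mol (less 2.8 kcal/mol); at ωB97M-V/def2-TZVP the calculation gives -66.2 kcal/mol; 0.9 kcal/mol apart, inside the margin.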